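Shown the step `CO[C:2]1=[CH:3][C@H:11]2[O:4][C:1](=O)[C@@H:8]1[C:9](Br)=[C:5]2C>>CO[c:2]1[cH:3][cH:11][c:5](C)[c:9](Br)[cH:8]1.O=[C:1]=[O:4]`, the forecaster thought of a bridged lactone that would give up its bridge as carbon dioxide.

As drawn, from left to right, this step is a retro-Diels-Alder loss of carbon dioxide from the bicyclic adduct of a 2-pyrone and an alkyne.

The frame of the reactant is a six-membered carbon ring with a bridge across it. The ring carbons C8 and C11 are the bridgeheads, and each carries one hydrogen. C2 bears the methoxy group, C5 the methyl group and C9 the bromine. The ring is drawn with double bonds between C2 and C3 and between C9 and C5. The bridge runs from C8 through the carbonyl carbon C1 and the oxygen O4 to C11. Two bonds break, C8-C1 and C11-O4. C1 and O4 leave with the carbonyl oxygen as carbon dioxide, and the ring carbons remain as a benzene ring. In that product the bromine on C9 stands between C5, with its methyl group, and C8, with its hydrogen.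

The forecaster reasoned that gaining a benzene ring and carbon dioxide would give the step a very strong driving force. It inferred from that driving force a single estimate for the barrier. The forecaster reasoned that C11-O4 would cleave the more readily, with C11 allylic to the double bond between C2 and C3 and with lone pairs on O4. It thought the carbonyl group ready to become part of carbon dioxide. It expected C11-O4 to be the more stretched at the transition state, with C8-C1 the less stretched of the two. Both bonds should stand beyond their equilibrium lengths there. The forecaster concluded that the ring would not yet be a finished benzene ring at that point. It judged the transition state to sit between reactant and product at a central position.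

Three questions go to the calculation: how high the saddle point stands, how long the two breaking bonds are there, and where the saddle point sits along the path. Turning to the calculation, what follows is free energy (harmonic, 1 atm) at PBE0-D3(BJ)/def2-TZVP on geometries from B3LYP-D3(BJ)/def2-SVP in the gas phase wherever nothing else is named, with each barrier counted from the reactant at its lowest located minimum. The end points of the step give a -54.1 kcal/mol reaction energy in free energy (harmonic, 1 atm) between the separate, relaxed molecules of the two sides at PBE0-D3(BJ)/def2-TZVP//B3LYP-D3(BJ)/def2-SVP in the gas phase. For the climb itself the calculation gives a barrier of 14.0 kcal/mol in free energy (harmonic, 1 atm) above the reactant at its lowest located minimum at PBE0-D3(BJ)/def2-TZVP//B3LYP-D3(BJ)/def2-SVP in the gas phase. The blind forecast of 25.0 kcal/mol for the barrier in free energy (harmonic, 1 atm) above the reactant at its lowest located minimum at PBE0-D3(BJ)/def2-TZVP//B3LYP-D3(BJ)/def2-SVP in the gas phase was 11.0 kcal/mol too high.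

The geometry comes next, beginning at the carbon end of the bridge. The optimised structures have C8-C1 measuring 1.55 Å at the reactant end of the path and C8-C1 measuring 1.71 Å at the transition state. The forecast of 2.05 Å for C8-C1 was 0.34 Å too long. At the oxygen end of the bridge, the path carries C11-O4 measuring 1.47 Å at the reactant end of the path and then C11-O4 measuring 1.96 Å at the transition state. For that distance, the forecast of 2.20 Å for C11-O4 was 0.24 Å too long.

The bonding at the saddle point is the next matter. Charges are IAO charges and bond orders are Wiberg bond orders in the IAO basis, at B3LYP-D3(BJ)/def2-SVP. The bond order of C8-C1 at the transition state, 0.69, is larger than that of C11-O4, 0.42. The two ring bonds drawn double in the reactant have a C2-C3 bond order of 1.53 at the transition state and a C9-C5 bond order of 1.67. The ring bonds from C8 show a C8-C2 bond order of 1.05 and a C8-C9 bond order of 1.07. Those from C11 show a C3-C11 bond order of 1.23 and a C11-C5 bond order of 1.11. Within the bridge, the saddle point has an O4-C1 bond order of 1.39. The bridge oxygen appears as O4 with a charge of -0.34 e at the reactant end of the path and as O4 with a charge of -0.42 e at the transition state.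

The remaining question is the course of the path. Along the path the bonds change in one stage. Along the path C11-O4 changes before C8-C1. C8-C1 has covered 23% of the way to its product bond order at the transition state, and C11-O4 has covered 52% of the way to its product bond order. The two breaking bonds have made 38% of their change in bond order on average. The blind forecast that the transition state would be central does not hold: the transition state is early.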